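The trifluoromethyl member: `CCC[C:9](=[C:4]=[O:2])[C:7](C)=[O:1].FC(F)(F)[CH:5]=[O:3]>>CCC[C:9]1=[C:7](C)[O:1][C@@H:5](C(F)(F)F)[O:3][C:4]1=[O:2]`. The methyl member: `CCC[C:9](=[C:4]=[O:2])[C:7](C)=[O:1].C[CH:5]=[O:3]>>CCC[C:9]1=[C:7](C)[O:1][C@H:5](C)[O:3][C:4]1=[O:2]`. As drawn, from left to right, either reaction is a [4+2] cycloaddition of an alpha-oxoketene with a carbonyl compound to a 1,3-dioxin-4-one.

What stays the same in both members is the alpha-oxoketene, `CCC[C:9](=[C:4]=[O:2])[C:7](C)=[O:1]`. C9 carries a propyl chain, is double-bonded to the ketene carbon C4, which holds O2, and is single-bonded to the acetyl carbon C7, which holds O1 and a methyl group. The partner is an aldehyde: trifluoroacetaldehyde, `FC(F)(F)[CH:5]=[O:3]`, in the trifluoromethyl member, and acetaldehyde, `C[CH:5]=[O:3]`, in the methyl member. In each aldehyde, C5 is the carbonyl carbon, with one hydrogen on it and a double bond to O3.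

Two bonds form, the same pair in both members: O1-C5 and C4-O3. No bond breaks as drawn. C5-O3, O1-C7 and C9-C4 each drop to a single bond, and C7-C9 rises to a double bond.

The one group that is changed sits directly on C5: trifluoromethyl in one member, methyl in the other. C5 is itself a reacting atom, the one that forms the new bond to O1. The propyl chain on C9 and the methyl group on C7 are common to both members.

Each product is a single six-membered ring. Going round it: O1, C5, O3, C4, C9, C7. C5 now holds O1, O3, its hydrogen and the changed group, and it is a stereocentre as drawn. C4 is a carbonyl carbon bearing O2.

Both levels are asked on one set of geometries, optimised at B3LYP-D3(BJ)/def2-SVP; the numbers compared are electronic energies in the gas phase; two barriers that lie 1.0 kcal/mol or less apart count as too close to call; the two barriers have one kind of zero: the separated molecules. The trifluoromethyl member's barrier stands at 6.7 kcal/mol and the methyl member's at 9.6 kcal/mol at M06-2X/def2-TZVP; between the two lies a gap of 2.9 kcal/mol, the trifluoromethyl member being the lower. The barriers at ωB97M-V/def2-TZVP are 5.1 kcal/mol for the trifluoromethyl member and 7.8 kcal/mol for the methyl member: the trifluoromethyl member has the lower one, by 2.7 kcal/mol. Between M06-2X/def2-TZVP and ωB97M-V/def2-TZVP the two barriers move by -1.6 kcal/mol (the trifluoromethyl member) and -1.8 kcal/mol (the methyl member): the gap (the methyl member's barrier less the trifluoromethyl member's) goes from +2.9 kcal/mol to +2.7 kcal/mol and so moves by 0.2 kcal/mol. Over 628 counted pairs, made of 377 reactions of this class, the same change of level moves a barrier by 1.3 kcal/mol in the median and a pair's gap by 0.3 kcal/mol, sizes without sign; eight of ten gaps move by 0.6 kcal/mol or less; where the gap is called at M06-2X/def2-TZVP, in 302 pairs, the order holds at ωB97M-V/def2-TZVP in 245, turns in none and is too close to call in 57; this pair is among those counted. Where a further pair of the class comes in, the gap at M06-2X/def2-TZVP stands for the gap at ωB97M-V/def2-TZVP, give or take 0.6 kcal/mol in eight cases of ten; a single barrier is another matter: its median move, 1.3 kcal/mol, is at least twice the gap's, 0.3 kcal/mol; these numbers are on the change of level alone, not on how true either level is. For this pair the gap's move is 0.2 kcal/mol: within the 0.6 kcal/mol of eight in ten; the order of the two holds, with the trifluoromethyl member the lower at M06-2X/def2-TZVP as at ωB97M-V/def2-TZVP.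

How often such an estimate holds was counted on some computed cases of the class; for further cases it may hold less often.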